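The groups at the reacting atoms can be read straight off the drawing: `C/[N:9]=[N+:3](\C)[N-:8]C(=O)C(F)(F)F.C1CC1[CH:1]=[CH2:7]>>C[N:9]1[N:3](C)[N:8](C(=O)C(F)(F)F)[CH2:7][C@@H:1]1C1CC1`. The step drawn here, read from left to right, is a 1,3-dipolar cycloaddition of an azimine to an alkene. The left-hand molecule with the charges is a chain of three nitrogen atoms. N9, at one end, carries a methyl group and is drawn with a double bond to N3. N3, the middle atom of the chain, carries a second methyl group and the formal positive charge. N8, at the other end, holds the formal negative charge and carries a trifluoroacetyl group. The other molecule on the left is the alkene, with a cyclopropyl group on C1, while C7 is its methylene end. On the right stands one neutral molecule, built around a saturated ring of five atoms, three of them nitrogen and two of them carbon. Two bonds are new. N9-C1 forms between the nitrogen end with the methyl group and the alkene carbon with the cyclopropyl group. N8-C7 forms between the nitrogen end with the trifluoroacetyl group and the methylene end. N9-N3 drops to a single bond, and C1-C7 drops to a single bond. The formal charges on N3 and N8 are gone from the drawing. C1 is a stereocentre on the right, drawn with one configuration. In this class two molecules become one; for both reaction energies the reactant side's energy is taken off the product side's: a difference between the separate, relaxed molecules of the two sides; everything here is at B3LYP-D3(BJ)/def2-SVP in the gas phase, the geometries and harmonic frequencies too. The correction of this step is +4.7 kcal/mol: its reaction energy is -42.8 kcal/mol in electronic energy and -38.1 kcal/mol with zero-point energy. The correction is a change in zero-point energy, the energy that every vibration keeps even at absolute zero: two molecules end as one, so free motion has turned into further vibrations, and the product side holds more zero-point energy. Across all classes, over 22,029 computed steps in which two molecules become one (none larger than 28 non-hydrogen atoms), the median correction is +4.5 kcal/mol, four in five from +3.4 kcal/mol to +5.6 kcal/mol; a step of an unknown class can go by this: add 4.5 kcal/mol to its electronic reaction energy, give or take 1.1 kcal/mol. That margin comes from the classes counted, most of them cycloadditions, and holds less often outside them. For the 232 steps counted in this class alone the correction has a median of +4.6 kcal/mol and spans +4.2 kcal/mol to +5.1 kcal/mol in four cases of five; this step lies inside that range. With the class known, add 4.6 kcal/mol to a further step's electronic reaction energy to get the one with zero-point energy, with a margin of 0.5 kcal/mol, as far as that range reaches from the median; both margins are on the correction between the two kinds of energy, neither on the level's own error. On this step, by the count of molecules alone, -42.8 kcal/mol plus 4.5 kcal/mol gives -38.3 kcal/mol, 0.2 kcal/mol from the computed -38.1 kcal/mol: inside the count's margin of 1.1 kcal/mol. With the class known, -42.8 kcal/mol plus 4.6 kcal/mol comes to -38.2 kcal/mol, which leaves 0.1 kcal/mol to the computed -38.1 kcal/mol, inside the class's margin of 0.5 kcal/mol; here the class's rule comes nearer.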